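How do I compare two reactions when one of them starts from a single molecule and the other from two?

Begin with the drawings, and keep them in view all the way through. The first reaction is `[H]/[N:2]=[C:5](\C)[CH:10](N)[O:6]O>>C[C:5]1([O:6]O)[NH:2][CH:10]1N`, and the second reaction is `C[C:8](=O)[OH:11].O=[C:7](O)[NH2:9]>>C[C:8](=O)[NH2:9].O=[C:7](O)[OH:11]`. They share no molecule, and every label belongs to one of them alone.

Take the first reaction and walk along the chain of `[H]/[N:2]=[C:5](\C)[CH:10](N)[O:6]O`. At one end stands an imine: N2 carries a hydrogen and is doubly bonded to C5. C5 carries a methyl group and is singly bonded to C10. C10 is a carbon with four different neighbours: C5, a hydrogen, an amino group and O6. O6 is the inner oxygen of a hydroperoxy group, and the outer oxygen holds the hydroxyl hydrogen.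

Now read the product, `C[C:5]1([O:6]O)[NH:2][CH:10]1N`. N2, C5 and C10 make a ring of three atoms. N2 keeps its hydrogen, C10 keeps its hydrogen and its amino group, C5 keeps its methyl group, and the hydroperoxy group now hangs from C5 through O6. These changes link the two drawings. C10-N2 forms, and the ring is closed by it. C5-O6 forms and C10-O6 breaks, which moves the hydroperoxy group from one carbon to its neighbour. C5-N2 drops to a single bond, and the product has no imine. The oxygen-oxygen bond, the methyl group and the amino group are drawn the same on both sides. At the saddle point the reacting atoms N2, C5, O6 and C10 form a ring of four atoms.

All barriers here stand at ωB97M-V/def2-TZVP on geometries from B3LYP-D3(BJ)/def2-SVP in the gas phase; the first reaction's barriers are counted from the minimum at the reactant end of the path, the second's from the separated molecules. Temperature 298.15 K; zero-point and thermal terms from a frequency calculation at B3LYP-D3(BJ)/def2-SVP. The first reaction's barrier in kcal/mol: electronic energy 51.1; with zero-point energy 48.8; enthalpy 48.6; free energy (harmonic, 1 atm) 49.4; free energy (low modes after Grimme, 1 M) 49.1.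

Turn to the second reaction, where two molecules go in. `C[C:8](=O)[OH:11]` is acetic acid: C8 carries a methyl group, a carbonyl oxygen and the hydroxyl oxygen O11. `O=[C:7](O)[NH2:9]` is carbamic acid: C7 carries a carbonyl oxygen, a hydroxyl group and the amino nitrogen N9. C8-N9 forms and C8-O11 breaks, which turns the acid carbon C8 into the carbon of an amide, `C[C:8](=O)[NH2:9]`, acetamide. O11-C7 forms and C7-N9 breaks, which leaves C7 with a carbonyl oxygen and two hydroxyl groups, `O=[C:7](O)[OH:11]`, carbonic acid. N9 is drawn with two hydrogens on both sides and O11 with one, and both carbonyl oxygens, the methyl group and the unlabelled hydroxyl group stay where they were. The amino group and the hydroxyl group trade places between two carbons. At the saddle point the reacting atoms C8, N9, C7 and O11 form a ring of four atoms, with two of them from each molecule.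

For the second reaction, in kcal/mol: 55.8 in electronic energy, 56.6 with zero-point energy, 55.5 as an enthalpy, 70.2 as a free energy (harmonic, 1 atm), 68.3 as a free energy (low modes after Grimme, 1 M).

One species enters the first reaction and two enter the second reaction. At 298.15 K a move of the standard state from 1 atm to 1 M takes 1.9 kcal/mol (RT ln 24.46) off a free-energy barrier where two molecules become one saddle point, as in the second reaction; where one species goes in, as in the first reaction, it changes nothing. What is left of the last step once the standard state is set aside, -0.3 in the first reaction and 0.0 kcal/mol in the second, is the low modes' treatment after Grimme.

Now put the drawings next to each other. In both, a group bound through a heteroatom leaves one carbon and ends on another carbon, and in both the reacting atoms are two carbons, one nitrogen and one oxygen that close a ring of four at the saddle point. In much else they part. The first reaction has two bonds that form and one that breaks, along with a double bond that becomes single; the second reaction has two that form and two that break, and its carbonyl groups stay double throughout. The first reaction ends with a ring of three atoms that was absent at the start; the products of the second reaction are open chains like its reactants. One molecule becomes one molecule in the first reaction, and two molecules become two in the second reaction.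

Counting the molecules that go in and looking for hydrogen among the labelled atoms, the second reaction starts from two molecules, the first reaction from one; in neither is a hydrogen among the atoms whose bonds form or break. The ring-closing imine has computed relatives: among the 2,894 reactions from one molecule, with no hydrogen among the atoms whose bonds form or break, whose changing bonds close a ring of four, the step from enthalpy to free energy (harmonic, 1 atm) has a median of +0.8 and its first and last tenth at -0.8 and +1.9 kcal/mol: the first reaction's, +0.8 kcal/mol, lies between these two tenths. Acetic acid and carbamic acid have computed relatives of their own: among the 346 reactions from two molecules, with no hydrogen among the atoms whose bonds form or break, whose changing bonds close a ring of four, the step from enthalpy to free energy (harmonic, 1 atm) has a median of +13.6 and its first and last tenth at +12.3 and +14.9 kcal/mol: the second reaction's, +14.7 kcal/mol, lies between these two tenths. With both reactions placed among their kin, from enthalpy to free energy (harmonic, 1 atm) the second reaction's barrier shifts by +14.7 and the first reaction's by +0.8 kcal/mol; 13.9 kcal/mol lies between the two steps, and the higher one is the second reaction's. One molecule goes in, and at the saddle point where C10-N2 forms it is still one structure. The first reaction: translation 0.0, rotation 0.0, vibrations +0.8 kcal/mol: together the step of +0.8 kcal/mol from enthalpy to free energy (harmonic, 1 atm). Two molecules go in on the other side, and at the saddle point where C8-N9 forms they are one structure. The second reaction's step from enthalpy to free energy (harmonic, 1 atm), +14.7 kcal/mol, by its parts: +10.8 from translation, +5.8 from rotation, -1.9 kcal/mol from vibrations. Side by side, of the two steps from enthalpy to free energy, the motion of whole molecules (translation and rotation) gives +16.6 in the second reaction and 0.0 kcal/mol in the first reaction: in the second reaction the vibrations give back a part of what the lost motion costs. Beyond the two drawings, the step from enthalpy to free energy is the higher for the reaction from two molecules, as in 100 of 100 pairs of this kind. At the saddle point the two partners are one structure: what were free motions of two whole molecules are vibrations of one; that costs entropy, and so free energy at 298.15 K. From the imine on one side to the pair of acids on the other, the second reaction's barrier is the higher in both: by 4.7 kcal/mol in electronic energy and by 19.2 kcal/mol in free energy (low modes after Grimme, 1 M), a gap wider by 14.5 kcal/mol.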